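`C[CH2:7]C.N[N:6](N)[CH:3]=O`

What happens at the bonds of this step, and how high is its barrier? C7-C3 forms, H7-N6 forms, C7-H7 breaks and N6-C3 breaks in the reaction `C[CH2:7]C.N[N:6](N)[CH:3]=O>>C[CH:7](C)[CH:3]=O.N[NH:6]N`. The bonds that change in this step: a carbon-carbon bond forms, a hydrogen-nitrogen bond forms, a carbon-hydrogen bond breaks and a carbon-nitrogen bond breaks; the members of its class, steps that start from two molecules, drawn from a public data set and recomputed here, share this pattern. In the steps of one class the same bonds change and the same ones share an atom; the members have at most 10 non-hydrogen atoms. One partner, `CCC`, is propane; in `C[CH2:7]C` the central carbon is C7, which carries two methyl groups, the hydrogen H7 and one further hydrogen. The other partner, `NN(N)C=O`, is a chain of three nitrogen atoms with a formyl group on its middle nitrogen: in `N[N:6](N)[CH:3]=O`, N6 carries two amino groups and the formyl carbon C3, and C3 carries a doubly bonded oxygen and one hydrogen. N6 bears no hydrogen in this molecule. The two methyl groups on C7 are identical, as are the two amino groups on N6. No atom in the drawing carries a formal charge. At the saddle point, the reacting atoms C7, H7, N6 and C3 form a ring of four atoms. In the product `C[CH:7](C)[CH:3]=O`, an aldehyde named isobutyraldehyde, C7 now bears the formyl carbon C3 where H7 stood; in the product `N[NH:6]N`, N6 now bears the former H7 where C3 stood, and the chain of three nitrogen atoms is free of its formyl group. Counted from the separated molecules: electronic energies, gas phase, geometries from B3LYP-D3(BJ)/def2-SVP throughout. The barrier of this step: 71.6 kcal/mol at B3LYP-D3(BJ)/def2-SVP; 75.7 kcal/mol at ωB97M-V/def2-TZVP; the move, +4.1 kcal/mol. That move has a median of +4.6 kcal/mol in its class (130 steps computed alike) and runs from +3.1 kcal/mol to +6.4 kcal/mol in eight of ten: this step lies inside that span. To estimate the barrier at ωB97M-V/def2-TZVP of a next step computed alike, take its barrier at B3LYP-D3(BJ)/def2-SVP, add the median of the class and keep 1.8 kcal/mol as allowance; eight of ten or more of the counted steps lay inside. Left as it stands, this step's 71.6 kcal/mol at B3LYP-D3(BJ)/def2-SVP lies 4.1 kcal/mol from its barrier at ωB97M-V/def2-TZVP; the sum with the median, 76.2 kcal/mol, is 0.5 kcal/mol off, within the allowance. This step is one of the 130 steps counted.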